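`O=[CH:5][OH:1].CN(C)[C:3](O)=[O:4]`

The forecaster pictured H5 moving as a hydride to C3 and H1 moving as a proton to O4. Let us put that on the board and look at what is drawn. We have two molecules: partner A is `O=[CH:5][OH:1]`, which bears H1, O1, C5 and H5, and partner B is `CN(C)[C:3](=[O:4])O`, which bears C3 and O4. Reading the drawn structures, C3-H5 and O4-H1 form, C5-H5 and O1-H1 break, C5-O1 rises to a double bond and C3-O4 drops to a single bond, all in the same step. C5 ends up in carbon dioxide, and C3 ends up a saturated carbon carrying the dimethylamino nitrogen and two hydroxyl groups. Counting round H5, C5, O1, H1, O4 and C3, the reacting atoms form a ring of six atoms at the transition state.

What should we make of C3? The forecaster argued that the dimethylamino group and the hydroxyl group should both push electron density into the carbonyl. C3 would then be a poor electrophile, strongly deactivated toward hydride attack. The forecaster reasoned that turning it into a saturated carbon with three heteroatoms would cost a good deal of stabilisation. The step should therefore be clearly uphill. The forecaster concluded that the transition state should be late. A late transition state should have C5-H5 well stretched, beyond what a hydride transfer to a good acceptor would need. The forecaster thought that the transfer of H1 between two oxygens would be easier and more symmetric. O1-H1 should then be only moderately stretched, with H1 roughly midway. On the barrier the forecaster reasoned that attack on a deactivated carbon would make the climb hard, and it argued that the cyclic arrangement should deny both hydrogens ideal alignment at once.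

Now we turn to the calculation. A convention goes on the board: energies are given in electronic energy at ωB97M-V/def2-TZVP//B3LYP-D3(BJ)/def2-SVP in the gas phase, unless something else is named, and a barrier is counted from the complex of the two partners. For the step from end to end, the calculation puts a reaction energy of 8.4 kcal/mol in electronic energy between the minima at the two ends of the path at ωB97M-V/def2-TZVP//B3LYP-D3(BJ)/def2-SVP in the gas phase. Between the partners, the gap from the HOMO of partner B to the LUMO of partner A at B3LYP-D3(BJ)/def2-SVP, 6.6 eV, is smaller than the gap from the HOMO of partner A to the LUMO of partner B at B3LYP-D3(BJ)/def2-SVP, 9.3 eV. What does each molecule pay to reach the saddle point? The electronic distortion energy of partner A at B3LYP-D3(BJ)/def2-SVP in the gas phase, 95.6 kcal/mol, is larger than that of partner B, 27.6 kcal/mol. Set against that stands an electronic interaction energy of -92.5 kcal/mol between the two distorted partners at the transition state at B3LYP-D3(BJ)/def2-SVP in the gas phase. The 95.6 kcal/mol of electronic energy to distort partner A, the 27.6 kcal/mol of electronic energy to distort partner B and the electronic interaction energy of -92.5 kcal/mol between them add up to the barrier of 30.7 kcal/mol in electronic energy above the separated molecules at B3LYP-D3(BJ)/def2-SVP in the gas phase. For the climb itself the calculation gives a barrier of 46.0 kcal/mol in electronic energy above the complex of the two partners at ωB97M-V/def2-TZVP//B3LYP-D3(BJ)/def2-SVP in the gas phase, and the blind forecast of 52.0 kcal/mol for the barrier in electronic energy above the complex of the two partners at ωB97M-V/def2-TZVP//B3LYP-D3(BJ)/def2-SVP in the gas phase came out 6.0 kcal/mol too high.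

Let us go to the geometry, and look at C5-H5. The path opens with a C5-H5 distance of 1.12 Å at the reactant end of the path and reaches a C5-H5 distance of 1.35 Å at the transition state. The forecast of 1.45 Å for C5-H5 came out 0.10 Å too long, which counts as a hit. Over at O1, the optimised structure goes from an O1-H1 distance of 0.99 Å at the reactant end of the path to an O1-H1 distance of 1.52 Å at the transition state. The forecast of 1.25 Å for O1-H1 came out 0.27 Å too short. On the receiving side stand a C3-H5 distance of 1.44 Å and an O4-H1 distance of 1.02 Å. The product end of the path brings a C3-H5 distance of 1.12 Å at the product end of the path and an O4-H1 distance of 0.97 Å.

One more convention goes on the board. By bond order is meant the Wiberg bond order in the IAO basis, by charge the IAO charge, at B3LYP-D3(BJ)/def2-SVP. At C5 we pass from a charge of 0.40 e on C5 at the reactant end of the path to a charge of 0.51 e on C5 at the transition state. At C3 we pass from a charge of 0.58 e on C3 at the reactant end of the path to a charge of 0.51 e on C3 at the transition state. On the forming side, the bond order of O4-H1 at the transition state, 0.66, is larger than that of C3-H5, 0.40. On the breaking side, the bond order of C5-H5 at the transition state, 0.47, is larger than that of O1-H1, 0.19. Counted as progress, C3-H5 has covered 45% of the way to its product bond order at the transition state, and O4-H1 has covered 75% of the way to its product bond order. C5-H5 has covered 47% of the way to its product bond order, and O1-H1 has covered 74% of the way to its product bond order. Along the path C5-H5 lags behind O1-H1. The four forming and breaking bonds have made 60% of their change in bond order on average at the transition state. The blind forecast that the transition state would be late holds: this is a late transition state.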